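Seeing `CC(=O)[N-:8]/[N+:4](C)=[N:9]/C(F)(F)F.CC(=O)[C:1]#[CH:7]>>CC(=O)[N:8]1[N:4](C)[N:9](C(F)(F)F)[C:1](C(C)=O)=[CH:7]1`, the forecaster reasoned that N8 would be the end to watch. Put your finger on that atom. The step drawn here, read from left to right, is a 1,3-dipolar cycloaddition of an azimine to an alkyne. Partner A is `CC(=O)[N-:8]/[N+:4](C)=[N:9]/C(F)(F)F`, which bears N4, N8 and N9, and partner B is `[CH:7]#[C:1]C(C)=O`, which bears C1 and C7.

Now read the drawing with me. N8 carries the acetyl group and the formal negative charge. N4 carries the methyl group and the formal positive charge, and N9 carries the trifluoromethyl group. On partner B, C1 bears the acetyl group and C7 bears the terminal hydrogen. Which bonds must form? N9-C1 and N8-C7 are the two new bonds, and they close a ring of five atoms. On the right of the drawing, N9-N4 and N8-N4 appear as single bonds and C1-C7 as a double bond.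

What did the forecaster make of this? It reasoned that N8 would stay the more nucleophilic end, although the acetyl group would spread some of its charge. The forecaster thought that the trifluoromethyl group would hold N9 back. It argued that the acetyl group on C1 would make the remote carbon C7 the electrophilic site. The forecaster pictured N8 reaching for C7, and it pictured N9 and C1 trailing. From this it expected N8-C7 to be clearly shorter than N9-C1 at the transition state.

How high should the barrier be? The forecaster reasoned that a nitrogen-rich dipole and an activated alkyne should react readily. It argued that withdrawing groups on both ends of the dipole would damp the nucleophilic end. It thought as well that bringing two molecules together would cost entropy, and that this cost would add to the electronic barrier.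

And the look of the transition state? The forecaster judged that the new bonds would be partly formed and that the ring would still be open. It reasoned that the charge separation of the dipole would be only partly relieved. It concluded that the transition state would be central.

Now you can open the calculation. Unless something else is named, an energy here is a free energy (harmonic, 1 atm) at ωB97M-V/def2-TZVP on geometries from B3LYP-D3(BJ)/def2-SVP in the gas phase, and a barrier is counted from the separated molecules. Start with the shape of the route: the path runs in one stage. Across the whole step, the calculation reaches a -53.4 kcal/mol reaction energy in free energy (harmonic, 1 atm) between the separate, relaxed molecules of the two sides at ωB97M-V/def2-TZVP//B3LYP-D3(BJ)/def2-SVP in the gas phase. How high is the climb to the saddle point? The computed step has a barrier in free energy (harmonic, 1 atm) above the separated molecules at ωB97M-V/def2-TZVP//B3LYP-D3(BJ)/def2-SVP in the gas phase that comes to 24.3 kcal/mol. The blind forecast of 21.0 kcal/mol for the barrier in free energy (harmonic, 1 atm) above the separated molecules at ωB97M-V/def2-TZVP//B3LYP-D3(BJ)/def2-SVP in the gas phase was 3.3 kcal/mol too low.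

What about the distances at the transition state? The optimised structure has N9-C1 at 2.38 Å at the transition state. The forecast of 2.42 Å for N9-C1 was 0.04 Å too long, which counts as a hit. The other forming bond shows N8-C7 at 2.00 Å. The forecast of 2.08 Å for N8-C7 was 0.08 Å too long, which counts as a hit. To gauge those distances, put the finished ring beside them, with N9-C1 at 1.45 Å at the product end of the path and N8-C7 at 1.38 Å.

Next, the bond orders. The bond orders are of Wiberg's kind, in the IAO basis and the charges are IAO charges, at B3LYP-D3(BJ)/def2-SVP. The two forming bonds carry a bond order of 0.22 for N9-C1 at the transition state and a bond order of 0.39 for N8-C7. The bonds already present in the partners show a bond order of 1.37 for N9-N4, a bond order of 2.43 for C1-C7 and a bond order of 1.26 for N8-N4. How far along is that? N9-C1 has covered 22% of the way to its product bond order, and N8-C7 has covered 34% of the way to its product bond order. On average the two forming bonds stand at 28% of their change in bond order. Alongside that stands a synchronicity of 0.79 at the transition state. The blind forecast that the transition state would be central does not hold: this is an early transition state.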